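Let us write the step on the board before anything else: `Oc1c(C(OC[C@]2(O)[C@@](O)(C)[C@]3([C@@H](OC(=O)N3)C)[C@@H](N)[C@@H]2N[c:5]2ccc[c:9]([cH:2]2)C(=O)C)=O)c(C)ccc1.[CH3:1]>>O(C(=O)c1c(cccc1C)O)C[C@]1(O)[C@](O)([C@]2([C@H]([C@@H]1N[C:5]1C=CC=[C:9](C(=O)C)[C@@H:2]1[CH3:1])N)NC(O[C@H]2C)=O)C`.

On seeing these structures the forecaster reasoned that the new carbon-carbon bond should more than repay what the ring gives up, and that the transition state should be early. In kind, the step is an addition of a small carbon radical to a carbon of a six-membered aromatic ring.

We read the labels off the drawing. C1 is the methyl carbon. C2 is a ring carbon bearing hydrogen, bonded to C5 and to C9. C5 carries the amino nitrogen with its large polycyclic substituent, and C9 carries the acetyl group. C2-C1 forms, while C5-C2 and C9-C2 each drop to a single bond.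

The forecaster reasoned that the unpaired electron would spread over C5, C9 and the ring carbon opposite C2. It thought that both substituents would then sit on spin-bearing positions. The acetyl group should delocalize the spin into its carbonyl, and the nitrogen lone pair should donate into the radical system. Part of this benefit should appear at the saddle point, and that should put the barrier below the one expected for an unsubstituted ring. The forecaster judged that the flanking groups should cost little, given a small radical and a carbon bearing only hydrogen. It expected a low barrier on these counts. The forecaster also expected the forming bond to stay long at the transition state. It reasoned that the substituents would make that bond slightly longer than in the unsubstituted ring, given a more favourable step.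

Now we turn to the calculation. For the energies on our board, barriers start from the separated molecules, as gas-phase electronic energy. The source of both energies and geometries is OrbMol v2, a neural network potential.

So how high is the climb? We write down a barrier of 4.9 kcal/mol. The blind forecast of 5.0 kcal/mol for the barrier ended up 0.1 kcal/mol too high. A single initial conformer underlies the barrier.

For the overall balance of the step, we note a -24.8 kcal/mol reaction energy, between the isolated, relaxed molecules of both sides.

Next we take the two ring bonds at the attacked carbon, with C5-C2 at 1.40 Å at the path's start and C9-C2 measuring 1.39 Å in the path's first minimum. The same pair gives us C5-C2 measuring 1.42 Å at the transition state and C9-C2 measuring 1.41 Å in the transition state. Our third picture of the pair has C5-C2 of length 1.51 Å in the path's last minimum and C9-C2 measuring 1.51 Å at the path's end.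

The new bond remains on the board, and we enter C2-C1 measuring 1.55 Å at the product end of the path. Its other picture has C2-C1 of length 2.27 Å at the saddle point. The forecast of 2.32 Å for C2-C1 ended up 0.05 Å too long. The potential stands in for ωB97M-V/def2-TZVPD. The energy of the separated reactants was raised by four tenths of a kcal/mol, a shift fitted to DFT on similar steps.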